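`Fc1ccccc1[C@H:2]1[CH:5]=[CH:9][S:4]1`

Bonds to make and break: S4-C2 has to break in `Fc1ccccc1[C@H:2]1[CH:5]=[CH:9][S:4]1>>Fc1ccccc1/[CH:2]=[CH:5]/[CH:9]=[S:4]`, and no pair of unbonded atoms has to be joined. The step drawn here, read from left to right, is a four-electron ring opening of a 2H-thiete. The reactant `Fc1ccccc1[C@H:2]1[CH:5]=[CH:9][S:4]1` is a four-membered ring of C2, C5, C9 and S4, with a double bond between C5 and C9. C2 is the saturated ring carbon, a stereocentre carrying a hydrogen and an ortho-fluorophenyl group. S4 is bonded to C2 and C9 and bears nothing else. C5 and C9 carry one hydrogen each. The product `Fc1ccccc1/[CH:2]=[CH:5]/[CH:9]=[S:4]` is an open-chain thioaldehyde: C5-C2 rises to a double bond, S4-C9 rises to a double bond, and C9-C5 drops to a single bond. S4 is now a terminal sulfur bonded to C9 alone. C2 is an alkene carbon bearing its hydrogen and the aryl group, and it is no stereocentre now. Note for later: the new double bond C5-C2 is drawn trans, with the aryl group and C9 on opposite sides. Measured from the reactant at its lowest located minimum, the two barriers share one level, B3LYP-D3(BJ)/def2-SVP, which also gave geometries and harmonic frequencies; the gas counts as ideal, 1 atm, 298.15 K; in this class one molecule passes through the saddle point. Zero-point energy, thermal enthalpy and entropy all change on the way up; the first two changes, and minus the temperature times the third, make the electronic barrier a free energy of activation. For this step the calculation gives 14.7 kcal/mol in electronic energy and 14.2 kcal/mol in free energy: its correction is -0.5 kcal/mol. Counted over 106 of the class's steps, the correction has a median of -1.2 kcal/mol; the middle four fifths reach from -1.9 kcal/mol to -0.5 kcal/mol; the step told here lies at the upper end of that range. The rule to carry over: electronic barrier less 1.2 kcal/mol gives the barrier in free energy, within 0.7 kcal/mol for at least four in five counted steps. What the median correction gives here, 13.5 kcal/mol, misses the computed 14.2 kcal/mol by 0.7 kcal/mol: inside the margin. With the geometries unchanged, a better level, ωB97M-V/def2-TZVP, gives this step an electronic barrier of 22.2 kcal/mol.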